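Read the groups off this drawing with me: `C[Si](C)(C)O[CH2:1][C:7][O:8]C>>C[Si](C)(C)O/[CH:1]=[CH:7]/[O:8]C`. As drawn, from left to right, this step is a 1,2-shift of hydrogen in a singlet carbene.

Which atom is the carbene centre? It is C7, the carbon drawn with two bonds and no hydrogen, one bond to O8 and one to C1. What does C7 carry? O8 bears a methyl group, so the substituent on the carbene carbon is a methoxy group. And what sits next door? C1 is a methylene carbon with two hydrogens, H1 and one unnamed hydrogen. Its fourth bond goes to an oxygen, that oxygen goes on to silicon, and the silicon bears three methyl groups, so C1 carries a trimethylsilyloxy group. You are looking at a chain of two carbons with one oxygen substituent on each of them. No atom on this side has a formal charge, and there is no ring anywhere in the molecule.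

What has to change? Look at H1. H1-C1 breaks and H1-C7 forms, so this one hydrogen changes its carbon. C1-C7, drawn as a single bond in the reactant, rises to a double bond. Does any heavy atom change its partner? No: as drawn, the methoxy group stays on C7, the trimethylsilyloxy group stays on C1, and the silicon keeps its three methyl groups. One molecule goes in and one molecule comes out.

What is new in the product? It has the C1-C7 double bond, drawn with the two oxygens trans across it, and each of those two carbons now bears one hydrogen and one oxygen substituent.

B3LYP-D3(BJ)/def2-SVP for energies, geometries and harmonic frequencies alike, an ideal gas at 298.15 K and 1 atm; in this class one molecule passes through the saddle point, and barriers count from the reactant at its lowest located minimum. The Gibbs free energy of activation is the electronic barrier plus the changes in zero-point energy and thermal enthalpy, plus the entropy term, which is minus the temperature times the change in entropy. This reaction's barrier: 16.0 kcal/mol in electronic energy, 15.3 kcal/mol in free energy; the correction is -0.7 kcal/mol. Four in five of 117 counted reactions of the class show a correction from -2.6 kcal/mol to -0.8 kcal/mol, median -1.6 kcal/mol; here it lies over that range. Among these reactions a correction of -1.6 kcal/mol brought the electronic barrier to the one in free energy, within a margin of 1.0 kcal/mol, in at least four cases in five. Here: 14.4 kcal/mol with the median correction, 15.3 kcal/mol by the calculation: 0.9 kcal/mol apart, inside the margin; the margin is the longer of that range's two sides from the median, so a reaction beyond the end nearer the median can still lie inside it.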